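I read the drawing. `C[C:7](=[O:1])[CH:9]=[C:6]=[O:8].c1coc([C:3]#[CH:10])c1>>C[c:7]1[o:1][cH:10][c:3](-c2ccco2)[c:6](=[O:8])[cH:9]1` is the 2-furyl member. `C[C:7](=[O:1])[CH:9]=[C:6]=[O:8].FC(F)(F)[C:3]#[CH:10]>>C[c:7]1[o:1][cH:10][c:3](C(F)(F)F)[c:6](=[O:8])[cH:9]1` is the trifluoromethyl member. Both start from the same partner, `C[C:7](=[O:1])[CH:9]=[C:6]=[O:8]`. C7 carries a methyl group and the carbonyl oxygen O1. C9 stands between C7 and the ketene carbon C6, and C6 carries O8. The alkyne has a terminal carbon C10 with its hydrogen and an inner carbon C3. Two new bonds are needed: O1-C10 forms and C6-C3 forms. In the product C7-C9 rises to a double bond, while O1-C7 and C9-C6 each drop to a single bond and C3-C10 drops from a triple to a double bond. The one group that differs sits on C3, an atom that gains a bond.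

What should that group do? The forecaster reasoned that C6 would be the most electrophilic site. The forecaster reasoned that the alkyne would act largely as the donor partner. The forecaster thought that the 2-furyl group would raise the pi density of the alkyne and support positive charge on its carbons. The trifluoromethyl group should do the opposite. The forecaster reasoned that it would draw density from C3 and C10 and offer no conjugation. The forecaster expected the 2-furyl member to have the lower barrier and guessed a definite gap.

Unless something else is named, an energy here is an electronic energy at ωB97M-V/def2-TZVP on geometries from B3LYP-D3(BJ)/def2-SVP in the gas phase, and a barrier is counted from the separated molecules. The blind forecast that the 2-furyl member would have the lower barrier does not hold: the barrier in electronic energy above the separated molecules at ωB97M-V/def2-TZVP//B3LYP-D3(BJ)/def2-SVP in the gas phase for the trifluoromethyl member, 21.4 kcal/mol, is lower than that for the 2-furyl member, 24.0 kcal/mol. Turning to the size of the gap: the blind forecast of 3.0 kcal/mol for the gap by which the 2-furyl member would lie below the other, both barriers taken in electronic energy above the separated molecules at ωB97M-V/def2-TZVP//B3LYP-D3(BJ)/def2-SVP in the gas phase, came out 5.6 kcal/mol too large. From one member to the other, the barrier in electronic energy above the separated molecules at ωB97M-V/def2-TZVP//B3LYP-D3(BJ)/def2-SVP in the gas phase of the 2-furyl member lies 2.6 kcal/mol above that of the trifluoromethyl member.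

I commit to that figure and go to the saddle points. I want both forming bonds in each one. The trifluoromethyl member shows lengths of 2.07 Å for O1-C10 and 2.24 Å for C6-C3 at the transition state of the trifluoromethyl member. The 2-furyl member shows lengths of 2.05 Å for O1-C10 and 2.17 Å for C6-C3 at the transition state of the 2-furyl member.

The group stands on C3. The next bond to ask about is C6-C3. C6-C3 at the transition state of the trifluoromethyl member, 2.24 Å, is longer than that bond at the transition state of the 2-furyl member, 2.17 Å.

One definition now. By bond order is meant the Wiberg bond order in the IAO basis, at B3LYP-D3(BJ)/def2-SVP. Then comes O1-C10, on the terminal carbon, and the progress of both bonds. The two members are about the same in the O1-C10 distance, the mean share of their change in bond order that the two forming bonds have made and the synchronicity, all at the transition state. I look at the trifluoromethyl member alone. C6-C3 and O1-C10 are about equally far along at the transition state of the trifluoromethyl member. Back to both members, and to the place on the path: the transition state is early in both members.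

Where does each step end? The reaction energy in electronic energy between the separate, relaxed molecules of the two sides at ωB97M-V/def2-TZVP//B3LYP-D3(BJ)/def2-SVP in the gas phase for the 2-furyl member, -59.4 kcal/mol, is higher than that for the trifluoromethyl member, -61.8 kcal/mol.

One more look, at the level that made the geometries. The barrier in electronic energy above the separated molecules at B3LYP-D3(BJ)/def2-SVP in the gas phase for the 2-furyl member, 16.3 kcal/mol, is higher than that for the trifluoromethyl member, 13.8 kcal/mol.

Does the barrier go along with the C6-C3 distance at the transition state?

In this pair the lower barrier in electronic energy above the separated molecules at ωB97M-V/def2-TZVP//B3LYP-D3(BJ)/def2-SVP in the gas phase goes with the longer C6-C3 distance at the transition state.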